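Step to think through: `CCC[NH2+:5][BH3-:8].CC(C)(F)[CH:9]=[O:7]>>CCC[NH:5][BH2:8].CC(C)(F)[CH2:9][OH:7]`. The forecaster reasoned that H8 would be the hydridic hydrogen and would seek the electrophilic carbon C9. It reasoned too that H5 would be the protic hydrogen and would seek the basic oxygen O7.

Reading the drawing for myself: N5 carries the propyl group, B8 and H5, and B8 carries H8. C9 is the aldehyde carbon, double-bonded to O7, and the carbon next to it carries a fluorine and two methyl groups. H5-N5 and B8-H8 break, H5-O7 and H8-C9 form. The step drawn here, read from left to right, is a transfer of two hydrogens from an amine borane to a carbonyl group. Partner A is `[BH3-:8][NH2+:5]CCC`, which bears H5, H8, N5 and B8, and partner B is `CC(C)(F)[CH:9]=[O:7]`, which bears O7 and C9.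

The fluorine next to C9 should make that carbon more electrophilic, and it should help the hydride attack. The propyl group on N5 should enrich boron a little and should favour hydride release. The barrier should then lie somewhat below that of a plain aliphatic aldehyde. The forecaster pictured B8-H8 stretched appreciably but still unbroken, and it pictured H8-C9 still long. The forecaster expected the products to be considerably more stable than the starting pair. The forecaster reasoned that an exothermic step would have an early transition state.

Now the optimised saddle point. On the boron side the path opens with B8-H8 at 1.23 Å at the reactant end of the path, and then comes B8-H8 at 1.37 Å at the transition state. The forecast of 1.38 Å for B8-H8 proved 0.01 Å too long, which counts as a hit. Toward carbon, the path ends with H8-C9 at 1.11 Å at the product end of the path, and the saddle point has H8-C9 at 1.38 Å at the transition state. The forecast of 1.50 Å for H8-C9 proved 0.12 Å too long. The other transferring hydrogen, H5, shows H5-N5 at 1.12 Å and H5-O7 at 1.42 Å. Its ends of the path have H5-N5 at 1.03 Å at the reactant end of the path and H5-O7 at 0.97 Å at the product end of the path.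

A convention comes in here: bond orders are Wiberg bond orders in the IAO basis and charges are IAO charges, at B3LYP-D3(BJ)/def2-SVP. How far along is each bond? B8-H8 has made 47% of its change in bond order at the transition state, and H8-C9 has made 45% of its change in bond order. For the other hydrogen, H5-N5 has made 24% of its change in bond order, and H5-O7 has made 24% of its change in bond order. On average the four forming and breaking bonds stand at 35% of their change in bond order. The blind forecast that the transition state would be early holds: the transition state is early. Also at the saddle point: a bond order of 1.39 for C9-O7 at the transition state and a bond order of 0.89 for B8-N5.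

Charge next: partner A has given up 0.30 e of charge at the transition state, and partner B has taken up 0.30 e of charge at the transition state. On O7 the path opens with -0.40 e on O7 at the reactant end of the path, and the saddle point has -0.56 e on O7 at the transition state. On C9 the path opens with 0.28 e on C9 at the reactant end of the path, and the saddle point has 0.17 e on C9 at the transition state.

Energies now. Unless the sentence names something else, read every energy as electronic energy at ωB97M-V/def2-TZVP on geometries from B3LYP-D3(BJ)/def2-SVP in the gas phase and every barrier as measured from the separated molecules. For the frontier orbitals, the gap from the HOMO of partner A to the LUMO of partner B at B3LYP-D3(BJ)/def2-SVP, 6.1 eV, is smaller than the gap from the HOMO of partner B to the LUMO of partner A at B3LYP-D3(BJ)/def2-SVP, 7.7 eV. Reaching the saddle point takes 16.4 kcal/mol of electronic energy to distort partner A into its transition-state shape at B3LYP-D3(BJ)/def2-SVP in the gas phase. It also takes 13.7 kcal/mol of electronic energy to distort partner B into its transition-state shape at B3LYP-D3(BJ)/def2-SVP in the gas phase. Opposite these stands an electronic interaction energy of -34.9 kcal/mol between the two distorted partners at the transition state at B3LYP-D3(BJ)/def2-SVP in the gas phase. For the whole step, the calculation gives a reaction energy of -25.3 kcal/mol at ωB97M-V/def2-TZVP//B3LYP-D3(BJ)/def2-SVP in the gas phase, in electronic energy, between the separate, relaxed molecules of the two sides. The climb itself comes out as a 2.2 kcal/mol barrier at ωB97M-V/def2-TZVP//B3LYP-D3(BJ)/def2-SVP in the gas phase, in electronic energy, above the separated molecules. The blind forecast of 21.0 kcal/mol for the barrier in electronic energy above the separated molecules at ωB97M-V/def2-TZVP//B3LYP-D3(BJ)/def2-SVP in the gas phase proved 18.8 kcal/mol too high.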